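Question: for the step `CCCO[CH:9]=[O:4]>>CCC[O+]=[C-:9][OH:4]`, how high is the barrier, how long are the two changing bonds at the transition state, and where along the path does that transition state lie?

On seeing the structures, the forecaster thought of a shift of one hydrogen between two neighbouring atoms. The drawn structures show what has to happen. In `CCCO[CH:9]=[O:4]` the hydrogen H9 sits on the formyl carbon C9, and O4 is the doubly bonded oxygen on that same carbon. In `CCC[O+]=[C-:9][OH:4]` the hydrogen stands on O4. The bond C9-H9 breaks, and the bond O4-H9 forms. H9, C9 and O4 are the reacting atoms, so the transition state contains a ring of three atoms. The propyl chain is drawn the same on both sides.

The forecaster reasoned that the hydrogen would have to bridge C9 and O4 in a tight three-membered arrangement. It reasoned that the bridging hydrogen would be poorly bonded to both partners while the carbon-oxygen double bond was being disrupted. The forecaster held that the lone pairs of the two oxygens should stabilise the divalent carbon of the product, and it thought that this would pull the barrier down somewhat. A costly step was still expected. On the position, the forecaster assumed that the product would lie above the ester in energy, and it concluded that the transition state should look like the product side. The breaking bond was therefore expected to be stretched beyond a normal carbon-hydrogen length. The forming bond was expected to be close to a typical oxygen-hydrogen distance without having reached it.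

Now the calculation, geometry to begin with. The calculation starts from a C9-H9 distance of 1.11 Å at the reactant end of the path and ends with an O4-H9 distance of 0.97 Å at the product end of the path. Between these ends, the path has a single stage. At the saddle point the calculation gives O4-H9 at 1.22 Å and C9-H9 at 1.25 Å at the transition state, with a single imaginary frequency of 1929i cm-1. To say how far each bond has changed a definition is needed: by bond order is meant the Wiberg bond order in the IAO basis, by charge the IAO charge. The calculation gives an O4-H9 bond order of 0.33 at the transition state and a C9-H9 bond order of 0.53. The neighbouring carbon-oxygen bond shows a C9-O4 bond order of 1.61. As a measure of overall progress, on average the two forming and breaking bonds stand at 38% of their change in bond order.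

For the energies a convention comes in: what follows is electronic energy at B3LYP-D3(BJ)/def2-SVP in the gas phase wherever nothing else is named, with each barrier counted from the minimum at the reactant end of the path. The calculation gives an 80.6 kcal/mol barrier in electronic energy above the minimum at the reactant end of the path at B3LYP-D3(BJ)/def2-SVP in the gas phase. For the whole step it gives a reaction energy of 46.5 kcal/mol in electronic energy between the minima at the two ends of the path at B3LYP-D3(BJ)/def2-SVP in the gas phase.

The verdicts go guess by guess. On the height of the climb, the blind forecast of 77.0 kcal/mol for the barrier in electronic energy above the minimum at the reactant end of the path at B3LYP-D3(BJ)/def2-SVP in the gas phase came out 3.6 kcal/mol too low. On the forming bond, the blind forecast of 1.20 Å for O4-H9 at the transition state came out 0.02 Å too short, which counts as a hit. On the breaking bond, the forecast of 1.30 Å for C9-H9 came out 0.05 Å too long, which counts as a hit. On the position along the path, the blind forecast that the transition state would be late does not hold: this is an early transition state.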